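Which groups sit on the reacting atoms? The reaction as drawn is `Clc1ccccc1[C:4](=[CH2:2])[N-:1][N+:7]#[C:5]c1ccccc1>>Clc1ccccc1[C:4]1=[N:1][N:7]=[C:5](c2ccccc2)[CH2:2]1`. C4 carries an ortho-chlorophenyl group, with the chlorine on the ring carbon next to the one attached to C4. C5 carries a plain phenyl group with no further substituent. C2 is a methylene end with two hydrogens and no other group. N1 and N7 carry no substituent: N1 is bonded to C4 and N7, and N7 is bonded to N1 and C5. N1 bears a formal negative charge and N7 a formal positive one.

As drawn, from left to right, this step is a 1,5-electrocyclisation of an N-vinyl nitrile imine.

What does the reactant look like, atom by atom? An open chain runs C2, C4, N1, N7, C5, with a double bond between C2 and C4 and a triple bond between N7 and C5. C2 and C5 are the two ends of this chain. The phenyl ring and the chlorophenyl ring are the only rings in the molecule.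

What does the product look like? It is a neutral molecule with no formal charges. Besides the two aryl rings it holds one five-membered ring with two adjacent nitrogens. Going round this ring one meets C4, N1, N7, C5 and C2. C2 is now a ring methylene between C4 and C5, and it keeps its two hydrogens. Each aryl group stays on the carbon that carried it in the reactant.

Which bonds change? One bond forms: C5-C2 is the new bond, and it joins the two ends of the chain. N1-C4 rises to a double bond. C4-C2 drops to a single bond. C5-N7 is drawn triple in the reactant and double in the product. The bond between the two nitrogens is drawn single on both sides, and no bond breaks outright.

Where do the electron pairs go in the drawing? A lone pair on N1 ends up shared with C4, which clears the negative charge. The pair of the double bond between C4 and C2 ends up between C2 and C5. One pair of the triple bond between C5 and N7 ends up on N7, which clears the positive charge.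

How far has C5-C2 come at the saddle point, and where does this step stand among the steps of its class?

A bond's progress is the share made of its change in Wiberg bond order from end to end of the path; the energies, electronic, in the gas phase, at B3LYP-D3(BJ)/def2-SVP, count from the minimum at the reactant end of the path. 15.3 kcal/mol up to the saddle point, -44.4 kcal/mol from end to end of the path. At the saddle point C5-C2 measures 2.43 Å (bond order 0.31).

The 104 steps of its class, computed alike, have a median of 26% for how far the forming bond has come at the saddle point, and eight of ten lie between 25% and 28%; here it is 25%: this step lies at the lower edge of that span, within a point of its end. These steps split at their median reaction energy, -39.9 kcal/mol: the more downhill half has its saddle points at a median of 26%, the other half at 27%: within a point of each other: in this class the two halves do not part; this step is of the more downhill half. Its class beside two others computed alike, in the order of their median reaction energies; each gives that median and the median of how far the bonds have come at the saddle points: this step's own class, 104 steps: -39.9 kcal/mol, 26%; 2,132 steps of the kind a Claisen-type [3,3]-sigmatropic rearrangement of an allyl vinyl or allyl aryl ether, sulfide or amine: -16.3 kcal/mol, 44%; 624 steps of the kind a [1,5]-sigmatropic hydrogen shift: -1.7 kcal/mol, 49%. In this step's class the bonds have come within 2 points of the class's median in eight of ten or more of the steps: so much to allow for on a next step of the class. This step's reaction energy is better taken from ωB97M-V/def2-TZVP, which on the same geometries gives -53.7 kcal/mol. At ωB97M-V/def2-TZVP the median reaction energy for this step's class would be about -51 kcal/mol in place of -39.9 kcal/mol.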